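`C[CH2:5][OH:8].COC(=O)C[C@H](C)[CH:7]=[O:1]>>C[CH:5]=[O:8].COC(=O)C[C@H](C)[CH2:7][OH:1]`

`C[CH2:5][OH:8].C[C@H](C1CCC1)[CH:7]=[O:1]>>C[CH:5]=[O:8].C[C@H](C1CCC1)[CH2:7][OH:1]`

The two reactions shown share their class: either one, taken from left to right as drawn, is an uncatalysed transfer of two hydrogens from an alcohol to a carbonyl group.

Single change between the two: the group on the carbon next to C7. The (methoxycarbonyl)methyl member has a methylene there, and that methylene carries a methyl ester; the cyclobutyl member has a four-membered carbon ring, joined through one ring carbon. Left-hand side, both members: ethanol, with H5 on C5 and H8 on O8, plus an aldehyde, with C7 double-bonded to O1. Right-hand side, both members: acetaldehyde plus the primary alcohol of that aldehyde's skeleton. New on the right: H5-C7 and H8-O1. Gone from the left: H5-C5 and O8-H8. C5-O8 rises to a double bond, and C7-O1 drops to a single bond. Position of the changed group, the same on each side: it is attached to the neighbour of C7, one atom away from C7 itself. Its attachment atom, the methylene or the ring carbon, stands two bonds from C7. The ester carbon of the (methoxycarbonyl)methyl member stands three bonds from C7. C5 and O8 belong to the other molecule on each side.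

A difference of 1.0 kcal/mol or less is too close to call; above that, the lower reaction energy is the more negative or less positive one; the same structures, those optimised in the gas phase, are used in both media; for both members the reaction energy is taken between the separate, relaxed molecules of the two sides, right-hand side less left-hand side; only the medium changes; the reaction energies stay electronic and at B3LYP-D3(BJ)/def2-SVP.

The (methoxycarbonyl)methyl member's reaction energy in the gas phase amounts to -3.4 kcal/mol, the cyclobutyl member's to -0.5 kcal/mol; the two differ by 2.9 kcal/mol, with the (methoxycarbonyl)methyl member the lower.

The reaction energies in a conductor-like polarizable continuum model of toluene are -2.6 kcal/mol (the (methoxycarbonyl)methyl member) and -0.5 kcal/mol (the cyclobutyl member): a difference of 2.1 kcal/mol, and the (methoxycarbonyl)methyl member lies lower.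

The difference, the cyclobutyl member's reaction energy less the (methoxycarbonyl)methyl member's, is what a formal exchange would cost or give: the cyclobutyl member's reaction forwards together with the (methoxycarbonyl)methyl member's backwards.

Between the gas phase and the conductor-like model of toluene the shifts in reaction energy are +0.8 kcal/mol for the (methoxycarbonyl)methyl member, 0.0 kcal/mol for the cyclobutyl member; the difference was +2.9 kcal/mol and becomes +2.1 kcal/mol: a change of 0.8 kcal/mol.

Within the class (242 counted pairs from 215 reactions), a pair's difference changes by a median of 0.3 kcal/mol, against 0.5 kcal/mol for a reaction energy alone, both as sizes; in eight pairs out of ten the change is 0.6 kcal/mol or less; ranking is possible in the gas phase for 153 pairs: in the conductor-like model of toluene the ranking comes out the same in 146, opposite in none, too close to call in 7; this pair was itself counted.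

If the pair is a new one of this class, carry the difference in the gas phase over unchanged; eight times out of ten the difference in the conductor-like model of toluene lies within 0.6 kcal/mol of that; the ranking is kept in 146 of 153 ranked pairs; the 0.3 kcal/mol of a difference compares with 0.5 kcal/mol for a reaction energy on its own: larger, though not double; the accuracy of the continuum model is not what these counts test.

The rule, applied to this pair, misses by 0.8 kcal/mol, outside the 0.6 kcal/mol allowed; the (methoxycarbonyl)methyl member stays the lower member, in the gas phase and in the conductor-like model of toluene.

How often such an estimate holds was counted on some computed cases of the class; for further cases it may hold less often.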